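`CC(C)(O)[N:5](C)[O:7][CH3:4]`

Which bonds have to be made and broken here, among C4, N5 and O7, in `CC(C)(O)[N:5](C)[O:7][CH3:4]>>CC(C)(O)[N+:5](C)([O-:7])[CH3:4]`? The class of this step gathers steps that start from one molecule, drawn from two public data sets and recomputed alike, in each of which, as here, a carbon-nitrogen bond forms and a carbon-oxygen bond breaks. The sorting looks at the changing bonds and at which of them share an atom, at nothing beyond in the molecule; the members hold up to 10 non-hydrogen atoms.

What are you looking at in the reactant, `[CH3:4][O:7][N:5](C)C(C)(C)O`? It is an open chain built round N5, a neutral nitrogen with three neighbours: a methyl group, O7, and a carbon that carries two methyl groups and a hydroxyl group. O7 has two neighbours, N5 and C4, and C4 is the carbon of a methyl group. The molecule is a methyl ether of a hydroxylamine. C4 and N5 both sit on O7, so the new bond joins two atoms that share a neighbour. What has to happen at C4? C4-O7 breaks and C4-N5 forms, and the methyl group passes from oxygen to nitrogen. What is new in the product, `CC(C)(O)[N+:5](C)([CH3:4])[O-:7]`? N5 now bears four neighbours, two of them methyl groups, and it carries a formal positive charge; O7 now has N5 as its single neighbour and carries a formal negative charge. The product is an amine oxide, neutral overall. Neither molecule, as drawn, holds a ring.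

On geometries from B3LYP-D3(BJ)/def2-SVP throughout: electronic energies in the gas phase, with barriers from the minimum at the reactant end of the path. This step's barrier is 74.6 kcal/mol at B3LYP-D3(BJ)/def2-SVP and 73.5 kcal/mol at ωB97M-V/def2-TZVP: it moves by -1.1 kcal/mol. The class's own record, 120 steps computed alike: a median move of -0.6 kcal/mol, eight of ten from -2.1 kcal/mol to +3.6 kcal/mol: this step lies inside that span. The class moves by -0.6 kcal/mol in the median, by less than its allowance; on a single step the median may help or not; for a next step computed alike expect the barrier at ωB97M-V/def2-TZVP within 4.2 kcal/mol of its barrier at B3LYP-D3(BJ)/def2-SVP plus the class's median: eight of ten or more of the counted steps lay inside. With nothing added this step's barriers at B3LYP-D3(BJ)/def2-SVP and at ωB97M-V/def2-TZVP lie 1.1 kcal/mol apart; once the median is added the distance is 0.5 kcal/mol (the sum: 74.0 kcal/mol): within the allowance. This step belongs to the 120 steps counted.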